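`O=C1C[CH:7](O)[CH2:3]1`

What does the barrier of this step come to under two kinds of calculation, and what do I allow for on a next step of its class?

Let us begin with the drawing, and with what sits on the two labelled carbons, C7 and C3: `O=C1C[CH:7](O)[CH2:3]1>>[H][H].O=C1C[C:7](O)=[CH:3]1`.

By its class are meant the steps of two public data sets, computed anew, that share its pattern of bonds formed, broken and changed in order between the same elements.

The reactant, `O=C1C[CH:7](O)[CH2:3]1`, is a cyclobutanone, a four-membered ring of carbon atoms with one ketone group in it. C7 carries a hydroxyl group and the hydrogen H7, and its two ring bonds run to C3 and to the ring methylene group. C3 carries H3 and a second, unnamed hydrogen, and its two ring bonds run to C7 and to the carbonyl carbon. The ketone group therefore stands next to C3, while C7 is the one ring atom that has no bond to the carbonyl carbon. C3 and C7 are neighbours in the ring, so H7 and H3 sit on adjacent carbons.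

Now the bonds that change. Two bonds break: C7-H7 breaks, and C3-H3 breaks. One bond forms: H7-H3 is a new bond, and it gives the molecule `[H][H]`. C7-C3 rises to a double bond. The hydroxyl oxygen, the ketone group, the ring methylene group and the unnamed hydrogen on C3 take no part in these changes. At the saddle point, the reacting atoms C7, C3, H3 and H7 form a ring of four atoms.

The other product, `O=C1[CH:3]=[C:7](O)C1`, keeps the carbon ring and the ketone group. New in it is the double bond between C7 and C3, with C7 now bearing only the hydroxyl group beyond its ring bonds and C3 bearing one hydrogen.

On geometries from B3LYP-D3(BJ)/def2-SVP throughout: electronic energies in the gas phase, with barriers from the minimum at the reactant end of the path.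

This step's barrier is 92.6 kcal/mol at B3LYP/def2-SVP and 92.2 kcal/mol at B3LYP-D3(BJ)/def2-SVP: it moves by -0.4 kcal/mol.

The class's own record, 89 steps computed alike: a median move of -0.6 kcal/mol, eight of ten from -1.2 kcal/mol to -0.2 kcal/mol: this step lies inside that span.

In eight of ten or more of these steps the class's median, added to the barrier at B3LYP/def2-SVP, gave the barrier at B3LYP-D3(BJ)/def2-SVP to within 0.6 kcal/mol: on a next step of the class computed alike allow for that much.

On this step itself 92.6 kcal/mol with the median added gives 92.0 kcal/mol, 0.2 kcal/mol from the 92.2 kcal/mol at B3LYP-D3(BJ)/def2-SVP: within that allowance; without the median added the miss is 0.4 kcal/mol; this step is itself among the 89 steps counted.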